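I start from what is drawn: `C[C@@H:6]1[CH2:4][C:8]([N+](=O)[O-])=[N:3]1>>C/[CH:6]=[N:3]\[C:8]([N+](=O)[O-])=[CH2:4]`. The nitro group sits on C8, and C8 is bonded to N3 and C4. The methyl group sits on C6, and C6 is bonded to N3 and C4. C4 carries nothing but two hydrogens. The ring has four atoms: N3, C6, C4 and C8.

Now I read off the changes. C4-C6 breaks. C4-C8 rises to a double bond. N3-C6 rises to a double bond. C8-N3 drops to a single bond. The product is an open chain, with the nitro group still on C8 and the methyl group still on C6. The step drawn here, read from left to right, is a four-electron ring opening of a 1-azetine.

I fix the ground next. The saddle point and the minima on both sides were optimised at B3LYP-D3(BJ)/def2-SVP in the gas phase. Every other level here is a single point on those geometries. So I have three questions. How high is the barrier? How far does it differ from level to level? What does each level give for the reaction energy? For all that comes, energies are given in electronic energy at B3LYP-D3(BJ)/def2-SVP in the gas phase, unless something else is named, and a barrier is counted from the reactant at its lowest located minimum.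

I take the shifts first. I begin with the level that keeps the functional and changes the basis set. Set against B3LYP-D3(BJ)/def2-SVP, B3LYP-D3(BJ)/6-31G(d)//B3LYP-D3(BJ)/def2-SVP moves the barrier, counted from the reactant at its lowest located minimum, by 0.5 kcal/mol, which counts as about the same, both in electronic energy in the gas phase. Two levels come next, and they share a basis set but have different functionals. Set against B3LYP-D3(BJ)/def2-SVP, M06-2X/def2-TZVP//B3LYP-D3(BJ)/def2-SVP raises the barrier, counted from the reactant at its lowest located minimum, by 3.3 kcal/mol, both in electronic energy in the gas phase. Set against B3LYP-D3(BJ)/def2-SVP, PBE0-D3(BJ)/def2-TZVP//B3LYP-D3(BJ)/def2-SVP raises the barrier, counted from the reactant at its lowest located minimum, by 2.5 kcal/mol, both in electronic energy in the gas phase. One level remains, and it keeps the basis set of the geometry's own level and changes the functional. Set against B3LYP-D3(BJ)/def2-SVP, ωB97X-D/def2-SVP//B3LYP-D3(BJ)/def2-SVP raises the barrier, counted from the reactant at its lowest located minimum, by 5.6 kcal/mol, both in electronic energy in the gas phase.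

Now I want the barriers themselves, in that same order. On the geometries optimised at B3LYP-D3(BJ)/def2-SVP, the saddle point's and those of the minima on both sides, the barrier in electronic energy above the reactant at its lowest located minimum in the gas phase comes to 36.9 kcal/mol at B3LYP-D3(BJ)/def2-SVP, 37.4 kcal/mol at B3LYP-D3(BJ)/6-31G(d), 40.3 kcal/mol at M06-2X/def2-TZVP, 39.4 kcal/mol at PBE0-D3(BJ)/def2-TZVP and 42.6 kcal/mol at ωB97X-D/def2-SVP.

That leaves the two ends of the step, and I go through the levels once again. I begin with a reaction energy of -8.8 kcal/mol in electronic energy between the separate, relaxed molecules of the two sides at B3LYP-D3(BJ)/def2-SVP in the gas phase. Then I note a reaction energy of -7.1 kcal/mol in electronic energy between the separate, relaxed molecules of the two sides at B3LYP-D3(BJ)/6-31G(d)//B3LYP-D3(BJ)/def2-SVP in the gas phase. The pair with the shared basis set gives a reaction energy of -5.8 kcal/mol in electronic energy between the separate, relaxed molecules of the two sides at M06-2X/def2-TZVP//B3LYP-D3(BJ)/def2-SVP in the gas phase and a reaction energy of -3.3 kcal/mol in electronic energy between the separate, relaxed molecules of the two sides at PBE0-D3(BJ)/def2-TZVP//B3LYP-D3(BJ)/def2-SVP in the gas phase. I close the list with a reaction energy of -3.0 kcal/mol in electronic energy between the separate, relaxed molecules of the two sides at ωB97X-D/def2-SVP//B3LYP-D3(BJ)/def2-SVP in the gas phase.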